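In `O=[C:5]1[CH2:8][C:9](c2cccc(F)c2)=[CH:1][CH2:6][O:4]1`, a six-membered ring, the ring oxygen O4 is bonded to the carbonyl carbon C5 and to the methylene carbon C6. A second methylene carbon, C8, stands between C5 and C9. C9 carries the fluorophenyl group and is double-bonded to C1, and C1 is joined to C6. The products as drawn are carbon dioxide, `O=[C:5]=[O:4]`, and the diene `[CH2:6]=[CH:1][C:9](=[CH2:8])c1cccc(F)c1`. In this step C8-C5 and C6-O4 break, C8-C9, C1-C6 and O4-C5 each rise to a double bond, and C9-C1 drops to a single bond.

The forecaster reasoned that the step would be the reverse of a cycloaddition. The forecaster judged that two strong sigma bonds would have to break in the same event, with only the pi systems of the fragments gained in return. The aryl ring on C9 should delocalise the partial radical or cationic character expected there, and that should ease the barrier. For the overall energy, the forecaster reasoned that a very stable carbon dioxide and an aryl-conjugated diene would count in favour of the products. It argued that the two lost sigma bonds would outweigh this, and it expected the step to run uphill on a purely electronic scale.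

Now for the energies: what follows is electronic energy at ωB97M-V/def2-TZVP on geometries from B3LYP-D3(BJ)/def2-SVP in the gas phase wherever nothing else is named, with each barrier counted from the reactant at its lowest located minimum. The calculation assigns the saddle point of this step a barrier of 42.6 kcal/mol in electronic energy above the reactant at its lowest located minimum at ωB97M-V/def2-TZVP//B3LYP-D3(BJ)/def2-SVP in the gas phase. On the height of this saddle point, the blind forecast of 41.0 kcal/mol for the barrier in electronic energy above the reactant at its lowest located minimum at ωB97M-V/def2-TZVP//B3LYP-D3(BJ)/def2-SVP in the gas phase lies 1.6 kcal/mol under the calculated value and counts as a hit. For the products, the computed result is a reaction energy in electronic energy between the separate, relaxed molecules of the two sides at ωB97M-V/def2-TZVP//B3LYP-D3(BJ)/def2-SVP in the gas phase that comes to 2.7 kcal/mol. The blind forecast of 9.0 kcal/mol for the reaction energy in electronic energy between the separate, relaxed molecules of the two sides at ωB97M-V/def2-TZVP//B3LYP-D3(BJ)/def2-SVP in the gas phase lies 6.3 kcal/mol over the calculated value.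

The geometries can stay fixed while the method used for the energy changes. The barrier in electronic energy above the reactant at its lowest located minimum in the gas phase, always with the saddle point and the minima on both sides as optimised at B3LYP-D3(BJ)/def2-SVP, comes to 37.1 kcal/mol at B3LYP-D3(BJ)/def2-SVP, 43.1 kcal/mol at M06-2X/6-311+G(d,p), 45.8 kcal/mol at M06-2X/6-31G(d), 40.4 kcal/mol at ωB97X-D/6-311+G(d,p) and 42.6 kcal/mol at ωB97M-V/def2-TZVP. Taking the shifts one at a time, set against B3LYP-D3(BJ)/def2-SVP, ωB97X-D/6-311+G(d,p)//B3LYP-D3(BJ)/def2-SVP raises the barrier, counted from the reactant at its lowest located minimum, by 3.3 kcal/mol, both in electronic energy in the gas phase. Next, set against B3LYP-D3(BJ)/def2-SVP, M06-2X/6-311+G(d,p)//B3LYP-D3(BJ)/def2-SVP raises the barrier, counted from the reactant at its lowest located minimum, by 6.1 kcal/mol, both in electronic energy in the gas phase. Finally, set against B3LYP-D3(BJ)/def2-SVP, M06-2X/6-31G(d)//B3LYP-D3(BJ)/def2-SVP raises the barrier, counted from the reactant at its lowest located minimum, by 8.8 kcal/mol, both in electronic energy in the gas phase.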